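`C1CC1[C:3]([CH:1]=[CH2:2])=[CH2:8].O=C/[CH:9]=[CH:6]/Cl`

The ring in which the bonds change has six atoms: C1, C2, C3 and C8 from one molecule, C6 and C9 from the other. The diene is `C=CC(=C)C1CC1`, labelled `C1CC1[C:3]([CH:1]=[CH2:2])=[CH2:8]`. Its four-carbon chain runs C2, C1, C3, C8. C2 and C8 are the two methylene ends, C1 carries one hydrogen, and C3 carries a cyclopropyl group, a ring of three carbons. The dienophile is `O=C/C=C/Cl`, labelled `O=C/[CH:9]=[CH:6]/Cl`. Its alkene carbons are C6 and C9. C6 bears a chlorine and one hydrogen, C9 bears an aldehyde group and one hydrogen, and the chlorine and the aldehyde group stand trans across the alkene as drawn.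

The whole change is `C1CC1[C:3]([CH:1]=[CH2:2])=[CH2:8].O=C/[CH:9]=[CH:6]/Cl>>O=C[C@@H:9]1[CH2:8][C:3](C2CC2)=[CH:1][CH2:2][C@H:6]1Cl`. C2-C6 forms, joining the methylene end beside C1 to the carbon that bears chlorine. C8-C9 forms in the same step, joining the methylene end beside C3 to the carbon that bears the aldehyde group. C1-C3 rises to a double bond. C2-C1 drops to a single bond. C3-C8 drops to a single bond. C6-C9 drops to a single bond. The path taken is exo, with the diene s-cis.

The product is `O=C[C@@H]1CC(C2CC2)=CC[C@H]1Cl`, labelled `O=C[C@@H:9]1[CH2:8][C:3](C2CC2)=[CH:1][CH2:2][C@H:6]1Cl`, a cyclohexene. Going round its ring, the atoms run C9, C8, C3, C1, C2, C6 and back to C9. The cyclopropyl group stays on C3, one of the two alkene carbons of the ring, and comes through intact. C1 keeps its hydrogen. C8 and C2 are now ring methylenes. The aldehyde group stays on C9 and the chlorine stays on C6. These two carbons are neighbours in the ring, and both are drawn as stereocentres.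

For this reaction's class there is a card, counted over 50 reactions that we computed ourselves; as drawn, each is a Diels-Alder reaction, and each has a path that joins its two ends; all of them are computed here along the path that puts the dienophile's carbonyl, cyano or nitro group exo (away from the diene's inner carbons) and places the carbon that bears it 1,3 to the diene's substituted carbon on the new ring, and pair a 2-substituted open-chain diene with an (E)-1,2-disubstituted alkene. At ωB97M-V/def2-TZVP//B3LYP-D3(BJ)/def2-SVP in the gas phase, all energies are electronic; a barrier counts from the separated molecules. From 16.4 kcal/mol to 24.2 kcal/mol run the middle eight tenths of the card's barriers; the median of all is 19.4 kcal/mol. Tried on its own members, each left out in turn, the median of the others misses the calculated barrier by 2.6 kcal/mol on the mean; 54% of these estimates lie within two kcal/mol. Made without this reaction, the estimate is 19.4 kcal/mol. The calculation gives a barrier of 17.9 kcal/mol. This barrier lies inside the span in which eight of ten of the card's barriers lie. The estimate is 1.5 kcal/mol too high; this miss is smaller than the card's mean error, 2.6 kcal/mol. At the saddle point, C2-C6: between 2.07 Å and 2.18 Å in eight of ten of the card's reactions, 2.13 Å by the card's estimate, 2.09 Å in the calculation; C8-C9: between 2.26 Å and 2.47 Å in eight of ten of the card's reactions, 2.38 Å by the card's estimate, 2.47 Å in the calculation. Judged by how far the bond changes have come, the transition state is early.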